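Notes to self on one carbene addition, run twice. Start with the drawing: `[F:5][C:3][F:1].CC(C)(c1ccccc1)[C:6]#[CH:4]>>CC(C)(c1ccccc1)[C:6]1=[CH:4][C:3]1([F:5])[F:1]`. The carbene carbon C3 carries two fluorines and nothing else. C4 is the terminal alkyne carbon and carries one hydrogen. C6 is the inner alkyne carbon, and it carries a quaternary carbon with two methyl groups and a phenyl ring. C3 has to bond to both alkyne carbons, so C3-C4 and C3-C6 form, and C4-C6 ends as the double bond of the new ring. The product `CC(C)(C1=CC1(F)F)c1ccccc1` holds a three-membered ring.

The second member keeps all of this and changes one thing. Its alkyne is `[CH:4]#[C:6]C(C)(C)c1ccccc1OC`, with a methoxy group on the ring. That group sits on the ring carbon next to the one bonded to the quaternary carbon. It stands on no reacting atom and on no neighbour of one, and the quaternary carbon lies between the ring and C6.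

The forecaster reasoned that the saturated quaternary carbon would cut the ring off from the triple bond. It argued that the methoxy group could not reach the reacting pi system through bonds. It expected any inductive pull along that path to be tiny. The forecaster thought a weak through-space effect of the oxygen might be all that remained. The forecaster expected the two barriers to be essentially the same, and it expected the gap between them to be very small.

Energies enter here: unless the sentence names something else, read every energy as electronic energy at ωB97M-V/def2-TZVP on geometries from B3LYP-D3(BJ)/def2-SVP in the gas phase and every barrier as measured from the separated molecules. The blind forecast that the two barriers would come out about the same does not hold: the barrier in electronic energy above the separated molecules at ωB97M-V/def2-TZVP//B3LYP-D3(BJ)/def2-SVP in the gas phase for the 2-methoxyphenyl member, 10.8 kcal/mol, is lower than that for the phenyl member, 12.2 kcal/mol. As to the size of the difference, the blind forecast of 0.3 kcal/mol for the gap between the two barriers in electronic energy above the separated molecules at ωB97M-V/def2-TZVP//B3LYP-D3(BJ)/def2-SVP in the gas phase came out 1.1 kcal/mol too small. Going from one member to the other, the barrier in electronic energy above the separated molecules at ωB97M-V/def2-TZVP//B3LYP-D3(BJ)/def2-SVP in the gas phase of the 2-methoxyphenyl member lies 1.4 kcal/mol below that of the phenyl member.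

Next, the two transition states. Bond orders are Wiberg bond orders in the IAO basis and charges are IAO charges, at B3LYP-D3(BJ)/def2-SVP. The transition state is early in both members. The methoxy group lies on the side of the alkyne that carries C6. The bond to ask about next is C3-C6, and then C3-C4. C3-C6 at the transition state of the phenyl member, 1.96 Å, is shorter than C3-C4, 2.49 Å. C3-C6 at the transition state of the 2-methoxyphenyl member, 1.97 Å, is shorter than C3-C4, 2.52 Å. Setting the members side by side, the two members are about the same in the C3-C6 distance, the charge on C3, the charge on C4 and the charge on C6, all at the transition state.

Now the end of the step: the reaction energy in electronic energy between the separate, relaxed molecules of the two sides at ωB97M-V/def2-TZVP//B3LYP-D3(BJ)/def2-SVP in the gas phase for the phenyl member, -51.0 kcal/mol, is higher than that for the 2-methoxyphenyl member, -52.7 kcal/mol. One more pair of barriers belongs in these notes: the barrier in electronic energy above the separated molecules at B3LYP-D3(BJ)/def2-SVP in the gas phase for the 2-methoxyphenyl member, 4.0 kcal/mol, is lower than that for the phenyl member, 5.7 kcal/mol.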